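The reaction as drawn is `C/[N:8]=[N+:7](\C)[N-:5]C(=O)C(F)(F)F.C/[CH:6]=[CH:1]/CC#N>>C[N:8]1[N:7](C)[N:5](C(=O)C(F)(F)F)[C@H:1](CC#N)[C@H:6]1C`. The step drawn here, read from left to right, is a 1,3-dipolar cycloaddition of an azimine to an alkene. In `C/[N:8]=[N+:7](\C)[N-:5]C(=O)C(F)(F)F` the chain of three nitrogens runs N8, N7, N5. N8 carries a methyl group and is drawn with a double bond to N7. N7 carries a second methyl group and the formal positive charge. N5 carries the formal negative charge and a carbonyl group, and the carbonyl carbon bears a trifluoromethyl group. In `C/[CH:6]=[CH:1]/CC#N` the double bond lies between C6 and C1, and each of these two carbons holds one hydrogen. C6 bears a methyl group. C1 bears a methylene group, and the cyano group stands on that methylene, one carbon away from the reacting atom. The methyl group and the methylene group are trans on the double bond as drawn. Two bonds form in this step. N8-C6 forms between the nitrogen with the methyl group and the alkene carbon with the methyl group. N5-C1 forms between the nitrogen with the carbonyl group and the alkene carbon with the methylene group. N8-N7 drops to a single bond, and C6-C1 drops to a single bond. The product `C[C@@H:6]1[C@@H:1](CC#N)[N:5](C(=O)C(F)(F)F)[N:7](C)[N:8]1C` is a five-membered ring of three nitrogens and two carbons. All three nitrogens are neutral as drawn there, and C1 and C6 are stereocentres with their configurations drawn. Nothing was optimised in a solvent model: the gas-phase geometries are kept, and the energy in such a model is computed on them as they are; the zero of every barrier is the separated molecules; one level serves throughout, B3LYP-D3(BJ)/def2-SVP, and the energies are electronic. This step's barrier stands at 5.3 kcal/mol in the gas phase and at 8.5 kcal/mol in a conductor-like polarizable continuum model of toluene; the shift with the change of medium is +3.2 kcal/mol. Taking the 203 counted steps of the class together, the shift of the barrier has +2.3 kcal/mol as its median and +1.0 kcal/mol to +3.5 kcal/mol as the span of eight in ten; this step, itself counted, lies within that span. With a further step of the class in view, the class's rule gives that step's barrier in the conductor-like model of toluene as the one in the gas phase plus 2.3 kcal/mol; the margin that goes with the estimate is 1.3 kcal/mol (so far does the span reach from its median); such a margin leaves the continuum model's own error aside; the margin of this class is larger than half of its median shift (1.3 kcal/mol against 2.3 kcal/mol): in eight of ten counted steps the barrier shifts the same way, by +1.0 kcal/mol at one end and +3.5 kcal/mol at the other. Taking this step as the case, 5.3 kcal/mol plus 2.3 kcal/mol is 7.6 kcal/mol, and the calculation in the conductor-like model of toluene has 8.5 kcal/mol, a distance of 0.9 kcal/mol, inside the margin; without the 2.3 kcal/mol of the rule the gap is 3.2 kcal/mol. The transition state computed for this step is the endo one. With the geometries unchanged, a better level, ωB97M-V/def2-TZVP, gives this step a gas-phase barrier of 14.7 kcal/mol.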